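`N#C[C@H]1C[C@@H]2[N:9]1[CH2:6]2`

Question: how high is the barrier for moving H6 from C6 to N9 in `N#C[C@H]1C[C@H]2CN21`, as judged from its class alone, and how does that judgement stand beside the calculation of the case itself?

Start from the drawing of the reactant, `N#C[C@H]1C[C@@H]2[N:9]1[CH2:6]2`. N9 is a bridgehead nitrogen with three bonds to carbon. One goes to the carbon that carries the cyano group, one to the other bridgehead carbon, and one to C6. C6, N9 and that bridgehead carbon make up a three-membered ring, which is fused along the bridgehead bond to a four-membered ring. C6 is a methylene carbon, and H6 is one of its two hydrogens. In the product, `N#C[C@H]1C[C@@H]2[NH+:9]1[CH-:6]2`, the carbon skeleton and the cyano group stand as they did. The former H6 now sits on N9, which bears a formal positive charge, and C6 keeps one hydrogen and bears a formal negative charge. Two bonds change: N9-H6 forms and C6-H6 breaks. C6 and N9 are direct neighbours, so at the transition state the reacting atoms H6, C6 and N9 close a ring of three atoms.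

What ties this case to other reactions?

What makes these reactions one class: N9-H6 forms, and C6-H6 breaks; one reactant molecule; the data set of Grambow, Pattanaik and Green, computed anew at B3LYP-D3(BJ)/def2-SVP. Nothing else is shared by rule. The numbers of the class are counted over 52 of the reactions of this class from the data set of Grambow, Pattanaik and Green that we have computed anew, drawn by lot, each with a path of our own that joins its two ends.

The geometry of the saddle point comes next. How long is the breaking bond among these transition states? The count gives a median C6-H6 length of 1.39 Å at the transition states of the class and a 10th-percentile C6-H6 length of 1.35 Å. For the forming bond there is a 10th-percentile N9-H6 length of 1.12 Å. Applied to the present molecule, the class card's estimate of 1.18 Å for N9-H6 at the transition state, made without this reaction, came out 0.03 Å too long, and the class card's estimate of 1.39 Å for C6-H6 at the transition state, made without this reaction, came out 0.05 Å too short. The optimised saddle point itself has 1.15 Å for N9-H6 and 1.44 Å for C6-H6 at the transition state. As to where it lies along the path, the saddle point is late.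

Now the energies, which need a convention: barriers are counted from the minimum at the reactant end of the path; unless something else is named they are given in electronic energy, in the gas phase, at ωB97M-V/def2-TZVP//B3LYP-D3(BJ)/def2-SVP. The anchor is a median barrier of the class of 75.6 kcal/mol in electronic energy above the minimum at the reactant end of the path. Toward the top of the spread stands a 90th-percentile barrier of the class of 88.3 kcal/mol. How much does the product end cost among the counted reactions? The card has a median reaction energy of the class of 51.0 kcal/mol in electronic energy.

What does the card say for this molecule when the molecule itself is kept out of the count? Here the class card's estimate of 75.8 kcal/mol for the barrier in electronic energy above the minimum at the reactant end of the path at ωB97M-V/def2-TZVP//B3LYP-D3(BJ)/def2-SVP in the gas phase, made without this reaction, came out 8.1 kcal/mol too high. How good is this way of estimating over the counted set? It carries a mean absolute error of 8.9 kcal/mol for the card's own estimate of the barrier in electronic energy (the median of the other members), each member left out in turn.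

Last come the values of the case itself. From the bicyclic amine to the charge-separated product, the path yields a reaction energy of 51.2 kcal/mol in electronic energy between the minima at the two ends of the path at ωB97M-V/def2-TZVP//B3LYP-D3(BJ)/def2-SVP in the gas phase. For the transfer of H6 the calculation finds a barrier of 67.7 kcal/mol in electronic energy above the minimum at the reactant end of the path at ωB97M-V/def2-TZVP//B3LYP-D3(BJ)/def2-SVP in the gas phase.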